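`O=[C:8]=[CH:4]Cl.COC(=O)[CH:3]=[O:2]>>COC(=O)[C@H:3]1[C@@H:4](Cl)[C:8](=O)[O:2]1`

`O=[C:8]=[CH:4]Cl.C[CH:3]=[O:2]>>C[C@@H:3]1[C@H:4](Cl)[C:8](=O)[O:2]1`

Each of the two reactions drawn here, read from left to right, is a [2+2] cycloaddition of a ketene with a carbonyl compound to a beta-lactone.

The single change between the two structures stands on C3, the carbonyl carbon of the aldehyde: the methoxycarbonyl member carries a methoxycarbonyl group there, and the methyl member a methyl group. C3 gains a bond in the reaction, which places the changed group directly on a reacting atom. The atoms of that group take no part in the bonds that change. In the methoxycarbonyl member the aldehyde is methyl glyoxylate, and in the methyl member it is acetaldehyde; in each, C3 also bears one hydrogen and the double bond to O2. The other molecule is chloroketene in both members: C8 is the central ketene carbon, doubly bonded to its terminal oxygen and to C4, and C4 bears the chlorine and one hydrogen. In both members C4-C3 forms and C8-O2 forms. C4-C8 drops to a single bond, and C3-O2 drops to a single bond; the drawing shows no bond that breaks. Each product is a beta-lactone, with a ring of four atoms. That ring runs from O2 through C3 and C4 to C8 and back to O2, with the terminal oxygen on C8 now the lactone carbonyl, the chlorine on C4 and the varied group on C3.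

Gaps of 1.0 kcal/mol or less are left uncalled; all barriers here are electronic energies in the gas phase; the energies at both levels rest on the geometries optimised at B3LYP-D3(BJ)/def2-SVP; either member's barrier starts from the separated molecules.

At B3LYP-D3(BJ)/def2-SVP one finds a barrier of 11.2 kcal/mol for the methoxycarbonyl member and of 14.2 kcal/mol for the methyl member; the methoxycarbonyl member's is the lower by 3.0 kcal/mol.

The barriers at B3LYP-D3(BJ)/def2-TZVP are 14.2 kcal/mol for the methoxycarbonyl member and 16.8 kcal/mol for the methyl member, a gap of 2.6 kcal/mol with the methoxycarbonyl member as the lower.

The barriers move by +3.0 kcal/mol for the methoxycarbonyl member and by +2.6 kcal/mol for the methyl member between B3LYP-D3(BJ)/def2-SVP and B3LYP-D3(BJ)/def2-TZVP; the gap between the two, counted as the methyl member's barrier less the methoxycarbonyl member's, changes from +3.0 kcal/mol to +2.6 kcal/mol, by 0.4 kcal/mol.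

Among 461 counted pairs that 357 reactions of the class form, the sizes of the moves have these medians: 2.8 kcal/mol for a barrier, 0.4 kcal/mol for a gap; for eight of ten gaps the move is 0.8 kcal/mol or less; 338 of the pairs have a gap that is called at B3LYP-D3(BJ)/def2-SVP: at B3LYP-D3(BJ)/def2-TZVP the order is kept in 323 of these, turned round in none and too close to call in 15; this pair is one of those counted.

Where a further pair of the class comes in, the gap at B3LYP-D3(BJ)/def2-SVP stands for the gap at B3LYP-D3(BJ)/def2-TZVP, give or take 0.8 kcal/mol in eight cases of ten; a barrier by itself moves by 2.8 kcal/mol in the median, at least twice as far as a gap (0.4 kcal/mol); these numbers are on the change of level alone, not on how true either level is.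

With 0.4 kcal/mol, the move of this pair's gap lies within the 0.8 kcal/mol that eight of ten keep; the order of the two holds, with the methoxycarbonyl member the lower at B3LYP-D3(BJ)/def2-SVP as at B3LYP-D3(BJ)/def2-TZVP.

How often such an estimate holds was counted on some computed cases of the class; for further cases it may hold less often.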